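Nitro member: `[CH2:2]=[N+:8]=[N-:1].C[C:5]([N+](=O)[O-])=[CH2:4]>>C[C@@:5]1([N+](=O)[O-])[N:1]=[N:8][CH2:2][CH2:4]1`

Formyl member: `[CH2:2]=[N+:8]=[N-:1].C[C:5](C=O)=[CH2:4]>>C[C@@:5]1(C=O)[N:1]=[N:8][CH2:2][CH2:4]1`

The two reactions drawn here belong to one class: read from left to right, each is a 1,3-dipolar cycloaddition of a diazo compound to an alkene.

One change separates the two: the group on C5 is a nitro group in the nitro member and a formyl group in the formyl member. C5 is a reacting atom, and this group stands directly on it, on an atom that gains a bond. The rest of the drawing is shared. The diazo compound in both is diazomethane: C2 is its carbon, N8 the central nitrogen with the formal positive charge, N1 the terminal nitrogen with the formal negative charge. In each alkene, C4 is a methylene end double-bonded to C5, which also carries a methyl group. Two bonds form, C2-C4 and N1-C5, and none breaks. C2-N8 drops to a single bond, and so does C4-C5. Each product is a ring of five atoms, C5, N1, N8, C2 and C4, with a double bond between N1 and N8 and with the methyl group and the varied group both on C5.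

The kind of energy and the level stay the same throughout: electronic energy, at B3LYP-D3(BJ)/def2-SVP; both members' barriers are counted from the separated molecules; no structure is optimised anew in the solvent model: the geometries are the gas-phase ones; at 1.0 kcal/mol or less a gap counts as too close to call.

For the nitro member the barrier in the gas phase is 5.6 kcal/mol, for the formyl member it is 8.1 kcal/mol: the nitro member has the lower barrier, by 2.5 kcal/mol.

The nitro member's barrier stands at 4.7 kcal/mol and the formyl member's at 7.6 kcal/mol in a conductor-like polarizable continuum model of toluene; the nitro member's is the lower by 2.9 kcal/mol.

Set against the gas phase, the conductor-like model of toluene moves the nitro member's barrier by -0.9 kcal/mol and the formyl member's by -0.5 kcal/mol; taken as the formyl member's barrier less the nitro member's, the gap is +2.5 kcal/mol in the gas phase and +2.9 kcal/mol in the conductor-like model of toluene, a move of 0.4 kcal/mol.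

With 123 pairs of 142 reactions of this class counted, a gap moves by 0.3 kcal/mol in the median where a barrier moves by 0.5 kcal/mol (sizes alone), and by 0.6 kcal/mol or less in eight pairs of ten; of the 102 pairs whose gap is called in the gas phase, the order in the conductor-like model of toluene is the same in 101, the reverse in none and too close to call in 1; this pair is one of those counted.

Turning to a further pair of the class, the estimate of the gap in the conductor-like model of toluene is the gap in the gas phase, to within 0.6 kcal/mol in eight cases of ten; a single barrier moves further, though by less than twice as much: 0.5 kcal/mol in the median against 0.3 kcal/mol; the 0.6 kcal/mol comes from the spread of the gaps' moves and says nothing of the error of the continuum model.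

This pair's gap moves by 0.4 kcal/mol, within the allowance of 0.6 kcal/mol; and the order stands: the lower barrier is the nitro member's in the gas phase and in the conductor-like model of toluene.

How often such an estimate holds was counted on some computed cases of the class; for further cases it may hold less often.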